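A: My notes give several numbers for the barrier of this one step, so which of them is the barrier?

B: Start with the bonds. Two new bonds have to be made in `C/[N:7]=[N+:6](\C)[N-:2]c1ccc(Br)cc1.C[C:1]#[CH:8]>>C[N:7]1[N:6](C)[N:2](c2ccc(Br)cc2)[CH:8]=[C:1]1C`, N7-C1 and N2-C8. No bond in the drawing breaks outright, but N7-N6 drops to a single bond, and C1-C8 is drawn triple on the left and double on the right. Now read the groups. N7 carries a methyl group, N6 carries a methyl group and the formal plus charge, and N2 carries the formal minus charge and the bromophenyl ring. On the other partner, C1 bears a methyl group and C8 a hydrogen. N2 bonds to C8 and N7 bonds to C1, so the chain N7, N6, N2 and the pair C8, C1 close a ring of five atoms, drawn neutral throughout.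

The step drawn here, read from left to right, is a 1,3-dipolar cycloaddition of an azimine to an alkyne.

So there is one saddle point between these structures, and your question splits in two. From which starting point is its height counted? And how much does that height move when the same structures are treated with another method? We need a convention to begin with: energies are given in electronic energy at ωB97M-V/def2-TZVP//B3LYP-D3(BJ)/def2-SVP in the gas phase, unless something else is named, and a barrier is counted from the separated molecules. On that footing the step has a barrier in electronic energy above the separated molecules at ωB97M-V/def2-TZVP//B3LYP-D3(BJ)/def2-SVP in the gas phase that comes to 18.0 kcal/mol.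

Take a second starting point, and the calculation finds a barrier in electronic energy above the complex of the two partners at ωB97M-V/def2-TZVP//B3LYP-D3(BJ)/def2-SVP in the gas phase that comes to 24.4 kcal/mol.

How far apart do these two zeros lie on the method that produced the geometries? Counted from the complex of the two partners the barrier in electronic energy at B3LYP-D3(BJ)/def2-SVP in the gas phase is 7.9 kcal/mol higher than counted from the separated molecules. One caution: in a basis of this size each partner borrows the other's basis functions once the two are close, which lowers the complex and the transition state by a few kcal/mol against the separated molecules (basis-set superposition).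

Now leave the structures untouched and change only the method. What does each one give? With the saddle point and the minima on both sides kept as optimised at B3LYP-D3(BJ)/def2-SVP, the barrier in electronic energy above the separated molecules in the gas phase comes to 14.8 kcal/mol at B3LYP-D3(BJ)/def2-SVP, 13.7 kcal/mol at B3LYP-D3(BJ)/6-31G(d), 13.8 kcal/mol at PBE0-D3(BJ)/def2-SVP, 16.9 kcal/mol at PBE0-D3(BJ)/def2-TZVP and 18.0 kcal/mol at ωB97M-V/def2-TZVP. Two of these values can also be read as shifts from the method of the geometries. In electronic energy in the gas phase, the change from B3LYP-D3(BJ)/def2-SVP to B3LYP-D3(BJ)/6-31G(d)//B3LYP-D3(BJ)/def2-SVP lowers the barrier, counted from the separated molecules, by 1.1 kcal/mol. Beside that shift, in electronic energy in the gas phase, the change from B3LYP-D3(BJ)/def2-SVP to PBE0-D3(BJ)/def2-TZVP//B3LYP-D3(BJ)/def2-SVP raises the barrier, counted from the separated molecules, by 2.1 kcal/mol.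

All of these numbers describe one and the same climb, and each is correct once its zero and its method are named. What remains is where the step leads, the ring `CC1=CN(c2ccc(Br)cc2)N(C)N1C`. The path has a -40.8 kcal/mol reaction energy in electronic energy between the minima at the two ends of the path at B3LYP-D3(BJ)/def2-SVP in the gas phase. The step has a -43.7 kcal/mol reaction energy in electronic energy between the minima at the two ends of the path at ωB97M-V/def2-TZVP//B3LYP-D3(BJ)/def2-SVP in the gas phase.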